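We have two molecules on the board: propane, and a three-membered ring of two carbons and one nitrogen that carries an exocyclic imine group. The whole step is `C[CH2:7][CH3:3].[H]/N=c1\[n:6][cH:4]1>>[H]/N=C1\[N:6]([CH:7](C)[CH3:3])[CH2:4]1`. As drawn, C3-H7, C7-N6 and C4-H3 form, while C7-H7 and C3-H3 break. In the calculation, where the path begins, the two partners lie side by side in one complex.

Reactant end of the path, transition state, product end: in that order, the named atoms' IAO charges, at B3LYP-D3(BJ)/def2-SVP, in e: H7 0.12, 0.24, 0.13; C7 -0.22, -0.14, 0.02; N6 -0.25, -0.43, -0.25; C4 0.03, -0.18, -0.19; H3 0.12, 0.08, 0.13; C3 -0.38, -0.24, -0.40.

N6 is the ring nitrogen, C3 a methyl carbon of propane, and H7 the hydrogen that starts on the central carbon of propane; for these three atoms, at the transition state N6 is more negative than at the reactant end of the path, by 0.18 e, and than at the product end, by 0.18 e; at the transition state C3 is more positive than at the reactant end of the path, by 0.14 e, and than at the product end, by 0.16 e; at the transition state H7 is more positive than at the reactant end of the path, by 0.12 e, and than at the product end, by 0.11 e. C4 is the ring carbon that bears a hydrogen and sits next to N6, and the largest shift toward negative charge among the named atoms on the way to the transition state is C4's: 0.21 e. On the propane side, where C3 and H7 belong, the two largest shifts toward positive charge among the named atoms on the way to the transition state are C3's and H7's: 0.14 e and 0.12 e.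

Once more in the order reactant end of the path, transition state, product end, the bonds that change have these Wiberg orders (IAO basis, at B3LYP-D3(BJ)/def2-SVP): C3-H7 0.00, 0.36, 0.96; C7-N6 0.00, 0.20, 0.96; C4-H3 0.00, 0.80, 0.94; C7-H7 0.95, 0.53, 0.00; C3-H3 0.96, 0.14, 0.00; C4-N6 1.76, 1.05, 0.93.

C3-H3 is a methyl bond to hydrogen in propane, and C7-N6 joins the central carbon of propane to the ring nitrogen; the computed orders show that at the transition state C3-H3, which breaks, has gone through 86% of its change in bond order, the most among the bonds that form or break, and C7-N6, which forms, through 21%, the least.

The Wiberg orders of an atom's own changing bonds, summed at the reactant end of the path, then at the transition state, then at the product end: N6 (C7-N6 and C4-N6): 1.76, 1.25, 1.89, with its lowest value at the transition state; C3 (C3-H7 and C3-H3): 0.96, 0.50, 0.96, with its lowest value at the transition state; H7 (C3-H7 and C7-H7): 0.95, 0.89, 0.96, with less than 0.10 between the three; C4 (C4-H3 and C4-N6): 1.76, 1.85, 1.87, with a value at the transition state that is neither its lowest nor its highest by as much as 0.10.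

Where a labelled atom with two or more changing bonds is more negative at the transition state than at either end of the path, the sum of these bonds' orders is lowest at the transition state, by 0.10 or more against both ends, in 95 of every 100 such atoms in the steps computed for this set as this one was, neither lowest nor highest by that much in 5, and highest in 0; N6 belongs to the 95 with the lowest sum at the transition state.

The six reacting atoms, three of propane with two hydrogens among them and the two adjacent ring atoms plus the central carbon, close one ring at the transition state, and for this passage the calculation finds a 72.6 kcal/mol barrier in electronic energy above the separated molecules at ωB97M-V/def2-TZVP//B3LYP-D3(BJ)/def2-SVP in the gas phase.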